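Student: In this nitrile that closes to a cyclic imine with no reagent at all, where on the path does the transition state lie, and how high is it?

Let us start with what is drawn. The reactant is `C[C@H](CC[CH3:6])[C:3]#[N:1]`. The cyano group, C3 with N1, sits on a carbon that also bears a methyl group and a chain. Two methylene groups link that carbon to the terminal methyl carbon C6, and H6 is one of the hydrogens on C6. C6 carries nothing but hydrogens and the alkyl chain. The product is `C[C@@H]1CC[CH2:6]/[C:3]1=[N:1]\[H]`, a five-membered carbocycle with an imine nitrogen outside the ring and the methyl group on the ring carbon next to C3. To get there, C6-C3 forms and closes the ring, N1-H6 forms, and C6-H6 breaks. The drawn triple bond of the cyano group becomes the double bond of the imine. The reacting atoms C6, H6, N1 and C3 make a ring of four atoms at the transition state.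

What would one expect from these structures alone? The forecaster reasoned that nothing on C6 would help it attack a carbon, and that the cyano group should be a poor partner for it. It reasoned that H6 would have to bridge C6 and N1 across C3 in a cramped arrangement, so the barrier should be very large. The forecaster pictured the carbon-carbon bond developing first, with H6 expected to be handed across only afterwards. The forecaster concluded that the transition state should be late, with the hydrogen expected to be mostly still on C6. The forecaster inferred that the path would run in two stages over a single saddle.

Now follow the path itself. Two conventions are needed. For the energies, unless something else is named, an energy here is an electronic energy at B3LYP-D3(BJ)/def2-SVP in the gas phase, and a barrier is counted from the minimum at the reactant end of the path. For the bonds, the bond orders are of Wiberg's kind, in the IAO basis.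

The place to look is the middle of the bond-changing stretch, where H6 stands between its old partner and its new one: at 50% of the stretch of the path in which the bonds change the electronic energy at B3LYP-D3(BJ)/def2-SVP in the gas phase is 90.4 kcal/mol above the minimum at the reactant end of the path, with C6-C3 at 2.09 Å (bond order 0.30), N1-H6 at 1.40 Å (0.21), C6-H6 at 1.56 Å (0.21). The top of the path is close by, for the transition state lies at 52% of the stretch of the path in which the bonds change. On the position of the saddle, the blind forecast that the transition state would be late does not hold: judged by how far the bond changes have come, the transition state is central. The guess that the hydrogen would be mostly still on C6 does not hold either: just before the saddle, C6-H6 is already largely broken.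

How high is that top? The calculation gives a barrier in electronic energy above the minimum at the reactant end of the path at B3LYP-D3(BJ)/def2-SVP in the gas phase that comes to 90.9 kcal/mol. A single-point energy on the same geometries yields a barrier in electronic energy above the minimum at the reactant end of the path at ωB97M-V/def2-TZVP//B3LYP-D3(BJ)/def2-SVP in the gas phase that comes to 94.2 kcal/mol. Regarding the height, the blind forecast of 66.0 kcal/mol for the barrier in electronic energy above the minimum at the reactant end of the path at B3LYP-D3(BJ)/def2-SVP in the gas phase came out 24.9 kcal/mol too low.

What can be said about the four atoms at the saddle? There, at the transition state, C6-H6 is further along than C6-C3, and at the transition state, C6-H6 is further along than N1-H6. As to the sequence along the whole path, the blind forecast that C6-C3 would change before C6-H6 along the path has the numbers leaning against it: they put C6-H6 ahead, though not by enough on every measure for a firm call. The forecast that the path would run in two stages does not hold: the path runs in one stage.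

What remains is the product end. Look there at the ring-closing distance and at how H6 sits on nitrogen: at 99% of the stretch of the path in which the bonds change the electronic energy at B3LYP-D3(BJ)/def2-SVP in the gas phase is 25.3 kcal/mol above the minimum at the reactant end of the path, with C6-C3 at 1.92 Å (bond order 0.86), N1-H6 at 1.03 Å (0.90), C6-H6 at 2.46 Å (0.01).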